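Start at the reactant end of the path, and take nothing on trust, least of all a drawing. Two molecules stand there, an aryl azide and a terminal alkyne: `Fc1ccc([N:5]=[N+:2]=[N-:6])cc1.CC[C:9]#[CH:1]>>CC[c:9]1[n:6][n:2][n:5](-c2ccc(F)cc2)[cH:1]1`.

The step drawn here, read from left to right, is a 1,3-dipolar cycloaddition of an azide to an alkyne.

Check the drawing atom by atom. On the left, N5 carries the benzene ring with its fluorine. N2 stands in the middle of the nitrogen chain with a formal plus charge, and N6, at the open end of that chain, has a formal minus charge. In the alkyne, C1 is the terminal carbon and keeps its hydrogen, while C9 bears the ethyl group, and a triple bond joins the two carbons. On the right stands a ring of five atoms. Read around that ring, and N5 is bonded to C1 while N6 is bonded to C9, so two bonds form: N5-C1 and N6-C9. The benzene ring is still on N5 and the ethyl group is still on C9. Nothing leaves: every atom on the left is found again on the right. All of that can be read off the structures. Everything else has to come from the calculation, so its terms come next.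

What follows is electronic energy at B3LYP-D3(BJ)/def2-SVP in the gas phase, with each barrier counted from the complex of the two partners, wherever nothing else is named. The charges are IAO charges and the bond orders are of Wiberg's kind, in the IAO basis.

How far apart do N5 and C1 stand, and N6 and C9? The point at 1% of the stretch of the path in which the bonds change has an electronic energy at B3LYP-D3(BJ)/def2-SVP in the gas phase of 13.4 kcal/mol above the complex of the two partners, with 2.48 Å for N5-C1 (bond order 0.07), 2.54 Å for N6-C9 (0.06).

A sceptic wants the top of the climb located. Where does the transition state lie? The transition state is reached at 31% of the stretch of the path in which the bonds change.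

How high is that pass? The step has a barrier of 19.9 kcal/mol at B3LYP-D3(BJ)/def2-SVP in the gas phase, in electronic energy, above the complex of the two partners. A second test gives a barrier of 24.2 kcal/mol at ωB97M-V/def2-TZVP//B3LYP-D3(BJ)/def2-SVP in the gas phase, in electronic energy, above the complex of the two partners.

How far have the two forming bonds come at that point? At the transition state the two forming bonds stand, on average, at 22% of their change in bond order; under 40% counts as early and over 60% as late, so it is early; the per cent of the stretch measures something else, the place on the way. The path has a single stage.

What do N5-C1 and N6-C9 look like on the other side of the transition state? The point at 51% of the stretch of the path in which the bonds change has an electronic energy at B3LYP-D3(BJ)/def2-SVP in the gas phase of 13.8 kcal/mol above the complex of the two partners, with 2.03 Å for N5-C1 (bond order 0.52), 1.89 Å for N6-C9 (0.61).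

From the point at 51% of that stretch the energy has 79.3 kcal/mol yet to fall to the minimum at the product end of the path. The step as a whole has a -65.5 kcal/mol reaction energy at B3LYP-D3(BJ)/def2-SVP in the gas phase, in electronic energy, between the minima at the two ends of the path.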